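`[RhH:3]<-1(<-[C-]#[O+])(<-[C-]#[O+])(<-[CH:1](=[CH2:4]1)[C@@H]1c2c(cc(cc2OC)OC)OC(C1=C)=O)<-[P](C)(C)C`

A: Around Rh3 sit the groups of this complex: `[RhH:3]<-1(<-[C-]#[O+])(<-[C-]#[O+])(<-[CH:1](=[CH2:4]1)[C@@H]1c2c(cc(cc2OC)OC)OC(C1=C)=O)<-[P](C)(C)C>>[Rh:3](<-[C-]#[O+])(<-[C-]#[O+])([C@@H:1]([C@H]1C(C(=O)Oc2cc(cc(OC)c21)OC)=C)[CH3:4])<-[P](C)(C)C`

B: The ligands on Rh3 at the start include trimethylphosphine and two carbon monoxide ligands. H3 also sits on Rh3, and the alkene C1-C4 holds the metal side-on, with C1 carrying a fused lactone ring system.

A: What does this complex do?

B: The change drawn is an insertion of an alkene into a rhodium-hydrogen bond that gives the branched alkyl.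

A: Which bonds change?

B: By the drawing, C4-H3 forms, and Rh3-H3 and Rh3-C4 break.

A: Where do the figures come from?

B: OrbMol v2 (a neural network potential) gave the structures and energies.

A: How does the alkene lie before anything moves?

B: At the start the alkene lies across the line from Rh3 to H3, so its turn is part of the climb.

A: What did the forecaster reason?

B: The forecaster had the drawing, the type of step and a note on the start, and no number. It took the start for a filled hydride with H3 on the axis, and it reasoned that the alkene first had to turn, giving up back-donation from the metal, and that this turn made up a large part of the cost. It judged that C1, with its bulky lactone-fused group, would stay on the metal and press the new alkyl against the phosphine and the carbonyls, although C4 was an easy target for H3. Still, it thought hydride migration on rhodium was easy, for the bond from metal to hydrogen bends over with little stretching, and it settled on a moderate barrier. For the end it weighed the new sigma bonds against the lost alkene hold, the lost bond from metal to hydrogen and the lost filling of the metal shell, allowed a little recovery from a weak contact with a neighbouring group, and called the step faintly uphill. It pictured the saddle point as tight, with H3 still near the metal and only a little stretched from it, and with C4 still far from H3.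

A: What does the calculation cover?

B: This is one step of the cycle, from a complex treated as already formed.

A: How were the energies treated?

B: OrbMol v2 approximates ωB97M-V/def2-TZVPD; a small network taught at this level on like steps corrected the electronic energies.

A: Counted from where?

B: The scale is gas-phase electronic energy, from the starting form. The path crosses a saddle point 15.7 kcal/mol above the start. The path was followed from one initial conformer. For the barrier the forecast was 13.0 kcal/mol, 2.7 kcal/mol too low.

A: And the end of the step?

B: Counted from the start, the final form is 7.9 kcal/mol lower. That leaves a barrier that comes to 23.6 kcal/mol for the way back. For end minus start the forecast stood at 2.0 kcal/mol, 9.9 kcal/mol too high.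

A: What about the geometry?

B: Before the step Rh3-H3 is 1.56 Å, at the saddle point 1.63 Å. The forecast of 1.63 Å for Rh3-H3 in the transition state met the computed value. C4-H3 is 1.59 Å at the saddle and 1.09 Å after the step. On C4-H3 in the transition structure the forecaster gave 1.75 Å, which is 0.16 Å too long. At the transition state Rh3-C4 stands at 2.27 Å. Rh3-C1 stands at 2.17 Å in the transition structure. At the saddle point the angle C1-Rh3-H3 comes to 78°. At the saddle point the angle Rh3-H3-C4 comes to 90°. C1-C4 is 1.40 Å before the step, 1.42 Å at the saddle and 1.53 Å after the step.

A: What stays outside the calculation?

B: Forms with the ligands rearranged were not computed. Electronic energies include no zero-point energy, and a hydrogen moves in this step.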